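All the forecaster could see was a pair of drawn structures, the bonds that change, the level and the medium. Every number of the calculation stayed hidden from it. The reaction as drawn is `CCOC(=O)C[S:4]C.C/C=C/[CH2:2][Cl:1]>>C/C=C/[CH2:2][S@@+:4](C)CC(=O)OCC.[Cl-:1]`. The step drawn here, read from left to right, is a bimolecular alkylation of a sulfide by an alkyl halide to a sulfonium salt. Partner A is `CCOC(=O)C[S:4]C`, which bears S4, and partner B is `C/C=C/[CH2:2][Cl:1]`, which bears Cl1 and C2. In partner A, S4 carries a methyl group and a methylene that leads to the ethyl ester. In partner B, C2 is a methylene end joined to Cl1 and to a carbon of the double bond. On the right of the arrow, S4 has three carbon groups and a formal positive charge, and chloride stands apart as the anion. S4-C2 forms and C2-Cl1 breaks.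

The forecaster reasoned that the ester group would draw electron density from sulfur and make S4 a weaker nucleophile. It argued that C2 would be an easy target as a primary allylic carbon. It judged that the double bond should help carry the positive charge developing at C2. The forecaster thought that a neutral sulfide giving a cation and an anion would build charge separation, and that this should push the barrier up. It expected the allylic carbon to bring the barrier back down. The forecaster concluded that these points would balance out at a single figure for the barrier above the complex. The forecaster reasoned that sulfur would form a long bond at the saddle point and that C2-Cl1 would stretch well past its normal length. It expected S4-C2 and C2-Cl1 to stand at equal lengths there. The forecaster concluded that such a balance would place the transition state at the centre of the path.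

Now to the calculation, which traces both bonds along the reaction path. The path has a single stage. Take the bond that breaks. The path opens with C2-Cl1 at 1.86 Å at the reactant end of the path, and the saddle point shows C2-Cl1 at 2.65 Å at the transition state. The forecast of 2.40 Å for C2-Cl1 is 0.25 Å shorter than the calculated value. Now the bond that forms. The path closes on S4-C2 at 1.85 Å at the product end of the path, and the saddle point shows S4-C2 at 2.60 Å at the transition state. The forecast of 2.40 Å for S4-C2 is 0.20 Å shorter than the calculated value.

By bond order is meant the Wiberg bond order in the IAO basis, by charge the IAO charge, at B3LYP-D3(BJ)/ma-def2-SVP (with p functions on hydrogen). How far has each bond come at the saddle point? The optimised structure has S4-C2 with a bond order of 0.31 at the transition state and C2-Cl1 with a bond order of 0.25. In those terms, S4-C2 stands at 33% of its change in bond order, and C2-Cl1 stands at 74% of its change in bond order. The two forming and breaking bonds have made 53% of their change in bond order on average, with a synchronicity of 0.62 at the transition state. The blind forecast that the transition state would be central holds: this is a central transition state.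

What happens to the charge on the reacting atoms? The leaving atom carries -0.20 e on Cl1 at the reactant end of the path and then -0.78 e on Cl1 at the transition state. The sulfur carries 0.08 e on S4 at the reactant end of the path and then 0.27 e on S4 at the transition state. Partner A has given up 0.26 e of charge at the transition state, and partner B has taken up 0.26 e of charge at the transition state.

Energies come next. Barriers are counted from the complex of the two partners; unless something else is named they are given in electronic energy, in a conductor-like polarizable continuum model of acetonitrile, at ωB97M-V/def2-TZVP//B3LYP-D3(BJ)/ma-def2-SVP (with p functions on hydrogen); the geometries were optimised in that medium too. Bending each partner into its saddle-point shape has a price: the electronic distortion energy of partner B at B3LYP-D3(BJ)/ma-def2-SVP (with p functions on hydrogen) in a conductor-like polarizable continuum model of acetonitrile, 17.0 kcal/mol, is larger than that of partner A, 0.2 kcal/mol. Against that price stands an electronic interaction energy of -10.5 kcal/mol between the two distorted partners at the transition state at B3LYP-D3(BJ)/ma-def2-SVP (with p functions on hydrogen) in a conductor-like polarizable continuum model of acetonitrile. For the whole step, the calculation gives a reaction energy of 0.2 kcal/mol in electronic energy between the minima at the two ends of the path at ωB97M-V/def2-TZVP//B3LYP-D3(BJ)/ma-def2-SVP (with p functions on hydrogen) in a conductor-like polarizable continuum model of acetonitrile. That leaves the height of the climb itself. With the saddle point and the minima on both sides kept as optimised at B3LYP-D3(BJ)/ma-def2-SVP (with p functions on hydrogen), the barrier in electronic energy above the complex of the two partners in a conductor-like polarizable continuum model of acetonitrile comes to 12.2 kcal/mol at B3LYP-D3(BJ)/ma-def2-SVP (with p functions on hydrogen), 14.7 kcal/mol at B3LYP-D3(BJ)/def2-TZVP, 19.3 kcal/mol at PBE0-D3(BJ)/def2-TZVP, 22.2 kcal/mol at ωB97X-D/def2-TZVP and 22.6 kcal/mol at ωB97M-V/def2-TZVP. The blind forecast of 22.0 kcal/mol for the barrier in electronic energy above the complex of the two partners at ωB97M-V/def2-TZVP//B3LYP-D3(BJ)/ma-def2-SVP (with p functions on hydrogen) in a conductor-like polarizable continuum model of acetonitrile lies 0.6 kcal/mol under the calculated value and counts as a hit.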